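Read the groups off the drawn reaction: `Fc1cccc([N:7]=[N+:1]=[N-:2])c1.C=CC(=O)[CH:4]=[CH2:9]>>C=CC(=O)[C@H:4]1[N:2]=[N:1][N:7](c2cccc(F)c2)[CH2:9]1`. N7 carries the aryl ring with its fluorine, and N2 is the end nitrogen of the azide, with no substituent. N1 stands between them and bears the formal positive charge. On the other partner, C4 carries the carbonyl group, and C9 is a bare methylene end. Beyond the carbonyl group sits a second vinyl group, drawn unchanged on both sides.

Two bonds form, N7-C9 and N2-C4. The product holds a ring of five atoms, with the aryl ring on one of its nitrogens and the carbonyl group on one of its carbons. As drawn, from left to right, this step is a 1,3-dipolar cycloaddition of an azide to an alkene. How high is the barrier of this step, and how many numbers can carry that name for one saddle point?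

Any answer needs a convention. Energies are given in electronic energy at ωB97M-V/def2-TZVP//B3LYP-D3(BJ)/def2-SVP in the gas phase and a barrier is counted from the separated molecules, unless something else is named. The calculation finds a barrier of 15.0 kcal/mol at ωB97M-V/def2-TZVP//B3LYP-D3(BJ)/def2-SVP in the gas phase, in electronic energy, above the separated molecules.

What happens to that number as further terms join the bare electronic energy? The ladder starts with a barrier of 16.0 kcal/mol at ωB97M-V/def2-TZVP//B3LYP-D3(BJ)/def2-SVP in the gas phase, in electronic energy with zero-point energy, above the separated molecules. Its next rung is a barrier of 15.6 kcal/mol at ωB97M-V/def2-TZVP//B3LYP-D3(BJ)/def2-SVP in the gas phase, in enthalpy, above the separated molecules. Free energy opens with a barrier of 27.9 kcal/mol at ωB97M-V/def2-TZVP//B3LYP-D3(BJ)/def2-SVP in the gas phase, in free energy (harmonic, 1 atm), above the separated molecules. A second treatment of the low modes gives a barrier of 29.2 kcal/mol at ωB97M-V/def2-TZVP//B3LYP-D3(BJ)/def2-SVP in the gas phase, in free energy (low modes after Grimme, 1 atm), above the separated molecules.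

What does the choice of standard state do? The standard state of a dissolved species is the reference concentration at which its free energy is quoted. For the harmonic treatment, the change gives a barrier of 26.0 kcal/mol at ωB97M-V/def2-TZVP//B3LYP-D3(BJ)/def2-SVP in the gas phase, in free energy (harmonic, 1 M), above the separated molecules. For the other treatment of the low modes, it gives a barrier of 27.3 kcal/mol at ωB97M-V/def2-TZVP//B3LYP-D3(BJ)/def2-SVP in the gas phase, in free energy (low modes after Grimme, 1 M), above the separated molecules.

What do other levels make of the same geometries? Side by side, with the saddle point and the minima on both sides kept as optimised at B3LYP-D3(BJ)/def2-SVP, the barrier in electronic energy above the separated molecules in the gas phase comes to 9.2 kcal/mol at B3LYP-D3(BJ)/def2-SVP, 8.1 kcal/mol at B3LYP-D3(BJ)/6-31G(d), 12.8 kcal/mol at M06-2X/6-31G(d), 8.8 kcal/mol at PBE0-D3(BJ)/def2-SVP and 15.0 kcal/mol at ωB97M-V/def2-TZVP. Each level can then be held against the one that produced the geometry. The opening comparison is this: set against B3LYP-D3(BJ)/def2-SVP, B3LYP-D3(BJ)/6-31G(d)//B3LYP-D3(BJ)/def2-SVP lowers the barrier, counted from the separated molecules, by 1.1 kcal/mol; both barriers are in electronic energy in the gas phase. Next, set against B3LYP-D3(BJ)/def2-SVP, M06-2X/6-31G(d)//B3LYP-D3(BJ)/def2-SVP raises the barrier, counted from the separated molecules, by 3.6 kcal/mol; both barriers are in electronic energy in the gas phase. Then, set against B3LYP-D3(BJ)/def2-SVP, PBE0-D3(BJ)/def2-SVP//B3LYP-D3(BJ)/def2-SVP moves the barrier, counted from the separated molecules, by 0.4 kcal/mol: the two values count as about the same; both barriers are in electronic energy in the gas phase.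

Does a continuum around the molecules move the barrier? Two solvents and two continuum models remain to be tried. For one solvent, the answer starts here: at B3LYP-D3(BJ)/def2-SVP, in electronic energy, a conductor-like polarizable continuum model of acetonitrile in place of the gas phase moves the barrier, counted from the separated molecules, by 0.8 kcal/mol: the two values count as about the same. With its second model, at B3LYP-D3(BJ)/def2-SVP, in electronic energy, the SMD (solvation model based on density) continuum model of acetonitrile in place of the gas phase moves the barrier, counted from the separated molecules, by 0.6 kcal/mol: the two values count as about the same. The other solvent comes next: at B3LYP-D3(BJ)/def2-SVP, in electronic energy, a conductor-like polarizable continuum model of toluene in place of the gas phase moves the barrier, counted from the separated molecules, by 0.5 kcal/mol: the two values count as about the same. With its second model, at B3LYP-D3(BJ)/def2-SVP, in electronic energy, the SMD (solvation model based on density) continuum model of toluene in place of the gas phase moves the barrier, counted from the separated molecules, by 0.8 kcal/mol: the two values count as about the same.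

Where does the step lead? The step has a reaction energy of -21.0 kcal/mol at B3LYP-D3(BJ)/def2-SVP in the gas phase, in electronic energy, between the minima at the two ends of the path. It has a reaction energy of -25.5 kcal/mol at ωB97M-V/def2-TZVP//B3LYP-D3(BJ)/def2-SVP in the gas phase, in electronic energy, between the minima at the two ends of the path.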